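`[F-:9].C=C[CH2:3][Cl:6]`

Two bonds are at stake. F9-C3 forms, and C3-Cl6 breaks. Nothing else in the drawn structures changes its connectivity, and a sceptic begins by checking just that. The reaction is `[F-:9].C=C[CH2:3][Cl:6]>>C=C[CH2:3][F:9].[Cl-:6]`. The fluoride ion `[F-]` carries the negative charge at the start. Its partner `C=C[CH2:3][Cl:6]` is a chain of three carbon atoms: a vinyl group joined to the methylene carbon C3, which bears the chlorine Cl6. On the product side stand `C=C[CH2:3][F:9]` and the chloride ion `[Cl-]`, so the formal charge has passed from one halogen to the other, and C3 has exchanged one halogen for the other while the vinyl group stays as drawn.

That is all the drawing tells. What remains open? How high is the barrier? Where on the path does the transition state lie? How do the two bonds stand relative to each other there? And does the change come in one go or in separate episodes?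

Each of these needs a yardstick. For the bonds, the bond orders are of Wiberg's kind, in the IAO basis and the charges are IAO charges. For the energies, what follows is electronic energy at B3LYP-D3(BJ)/ma-def2-SVP (with p functions on hydrogen) in a conductor-like polarizable continuum model of acetonitrile wherever nothing else is named, with each barrier counted from the complex of the two partners; the geometries were optimised in that medium too.

Now the path, taken from the reactant end. What has to be known there is where fluorine stands relative to C3 and how much of a bond chlorine still holds. The optimised path has an answer: 4% into the stretch of the path in which the bonds change, the electronic energy at B3LYP-D3(BJ)/ma-def2-SVP (with p functions on hydrogen) in a conductor-like polarizable continuum model of acetonitrile stands at 6.8 kcal/mol above the complex of the two partners; F9-C3 is 2.52 Å long (bond order 0.05), C3-Cl6 is 1.99 Å long (0.80).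

The next thing to ask is where the summit sits. In the calculation, the transition state lies at 36% of the stretch of the path in which the bonds change. A position alone says nothing about character, and so the bond orders are consulted: judged by how far the bond changes have come, the transition state is early. How do the two bonds compare at that place? According to the computed bond orders, at the transition state, F9-C3 is less advanced than C3-Cl6. Each bond also has its own midpoint on the path: C3-Cl6 reaches half of its change at 39% of the stretch of the path in which the bonds change, whereas F9-C3 reaches half of its change at 61% of that stretch. As for the number of episodes, along the path the bonds change in one stage.

With the summit located, its height can be asked for. The path's own level yields a barrier in electronic energy above the complex of the two partners at B3LYP-D3(BJ)/ma-def2-SVP (with p functions on hydrogen) in a conductor-like polarizable continuum model of acetonitrile that comes to 11.2 kcal/mol. A sceptic wants a second opinion on the same geometries, and a single-point energy provides a barrier in electronic energy above the complex of the two partners at ωB97M-V/def2-TZVP//B3LYP-D3(BJ)/ma-def2-SVP (with p functions on hydrogen) in a conductor-like polarizable continuum model of acetonitrile that comes to 14.4 kcal/mol.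

What remains is the product end. There the things to look at are the distance of the chlorine from C3, the bond order fluorine has reached, and the position of the energy relative to the starting complex. Close to the end of the stretch the computed picture is as follows: 98% into the stretch of the path in which the bonds change, the electronic energy at B3LYP-D3(BJ)/ma-def2-SVP (with p functions on hydrogen) in a conductor-like polarizable continuum model of acetonitrile stands at 10.2 kcal/mol below the complex of the two partners; F9-C3 is 1.49 Å long (bond order 0.76), C3-Cl6 is 2.87 Å long (0.04).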